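Which bonds have to be made and broken in `C[C:5](/[CH:4]=[C:6](/c1ccc(F)cc1)[CH:7]=[CH2:9])=[C:8]=O>>C[C:5]1=[CH:4][C:6](c2ccc(F)cc2)=[CH:7][CH2:9][C:8]1=O`, and how high is the barrier of this step? As drawn, from left to right, this step is a six-electron ring closure of a dienylketene to a cyclohexa-2,4-dienone. C8-C9 is the one bond to be made, and the list of bonds to be broken is empty: every other change is a change of bond order along the carbon chain. C5-C4 rises to a double bond. C6-C7 rises to a double bond. C8-C5 drops to a single bond. C4-C6 drops to a single bond. C7-C9 drops to a single bond. The reactant is an open chain of six carbons that runs C8, C5, C4, C6, C7, C9. C8 is the ketene carbon at one end: it carries the oxygen by a double bond and is doubly bonded to C5 as well. C5 also bears a methyl group and is linked to C4. C4 carries one hydrogen and stands in a double bond to C6. C6 bears a para-fluorophenyl group. C7 carries one hydrogen and stands in a double bond to C9, the methylene end of the chain with its two hydrogens. The two chain ends, C8 and C9, are the atoms that join. Each hydrogen stays on its carbon throughout the step. The product is a six-membered carbocycle closed by the new C8-C9 bond: C8 is now a ring ketone carbon between C5 and C9, and C9 a ring methylene carbon. The methyl group stays on C5, and the para-fluorophenyl group stays on C6. Barriers from the minimum at the reactant end of the path, in electronic energy, in the gas phase, on geometries optimised at B3LYP-D3(BJ)/def2-SVP. From B3LYP-D3(BJ)/def2-SVP to ωB97M-V/def2-TZVP this step's barrier goes from 6.4 kcal/mol to 10.1 kcal/mol: by +3.7 kcal/mol. Over 53 steps of the class, computed alike, that change has a median of +3.7 kcal/mol; its middle eight tenths run from +3.3 kcal/mol to +3.9 kcal/mol: this step lies inside that span. The barrier at B3LYP-D3(BJ)/def2-SVP with the class's median added came within 0.4 kcal/mol of the barrier at ωB97M-V/def2-TZVP in eight of ten or more of these steps: allow for as much on a next step of the class. For this step the sum is 10.1 kcal/mol and the barrier at ωB97M-V/def2-TZVP 10.1 kcal/mol: 0.0 kcal/mol apart, within the allowance; without the median added the miss is 3.7 kcal/mol; this step is one of the 53 steps counted.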